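Let us start with what the drawing gives us. The reactant is `[H]/[N:7]=[N:5]\[C:1](C)=[C:3](O)O`, an open chain of four reacting atoms, N7, N5, C1 and C3. N7 sits at one end and carries a hydrogen. C1 carries a methyl group. C3 sits at the other end and carries two hydroxyl groups. The product is `C[C:1]1=[N:5][NH:7][C:3]1(O)O`, a ring of four atoms in which N7 keeps its hydrogen and C3 keeps both hydroxyl groups.

Now the bonds. C3-N7 forms, and that is the only new bond. C3-C1 drops to a single bond, C1-N5 rises to a double bond, and N5-N7 drops to a single bond. No bond breaks, and no hydrogen changes its place.

What would somebody say who has only these drawings? The forecaster reasoned that closing an open conjugated chain to such a small ring costs conjugation, and it reasoned that the chain ends have to rotate on the way. The methyl group was thought to be a spectator. In the forecaster's view the two hydroxyl groups would give the incoming nitrogen no help at C3. The forecaster concluded that the barrier would be high. It reasoned that the new bond would have to be largely developed at the top, so the transition state should be late. The forecaster argued that a single bond formation with no proton transfer would leave no room for an intermediate, so the path should run in one stage.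

Two conventions go on the board. For the energies, barriers are counted from the minimum at the reactant end of the path; unless something else is named they are given in electronic energy, in the gas phase, at B3LYP-D3(BJ)/def2-SVP. For the bonds, by bond order is meant the Wiberg bond order in the IAO basis, by charge the IAO charge.

We walk along the path from the reactant end and keep our eyes on the two chain ends, C3 and N7. 25% into the stretch of the path in which the bonds change, the electronic energy at B3LYP-D3(BJ)/def2-SVP in the gas phase stands at 28.0 kcal/mol above the minimum at the reactant end of the path; C3-N7 is 2.35 Å long (bond order 0.24).

Next we ask where the top of the path is. The transition state lies at 42% of the stretch of the path in which the bonds change. The ring of four reacting atoms is what we see there.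

We move one station on, toward the product end, and look at the same pair of atoms again. 50% into the stretch of the path in which the bonds change, the electronic energy at B3LYP-D3(BJ)/def2-SVP in the gas phase stands at 32.6 kcal/mol above the minimum at the reactant end of the path; C3-N7 is 2.09 Å long (bond order 0.58).

How high is the top? The path has a barrier in electronic energy above the minimum at the reactant end of the path at B3LYP-D3(BJ)/def2-SVP in the gas phase that comes to 34.0 kcal/mol. A single point on the same geometry yields a barrier in electronic energy above the minimum at the reactant end of the path at ωB97M-V/def2-TZVP//B3LYP-D3(BJ)/def2-SVP in the gas phase that comes to 34.0 kcal/mol.

That leaves the accounts to settle. On the height, the blind forecast of 38.0 kcal/mol for the barrier in electronic energy above the minimum at the reactant end of the path at B3LYP-D3(BJ)/def2-SVP in the gas phase was 4.0 kcal/mol too high. The blind forecast that the transition state would be late does not hold: judged by how far the bond changes have come, the transition state is central. As for the course of the path, the forecast that the path would run in one stage holds: the path runs in one stage.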